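The two reactants are methane, `[CH4:5]`, and the formally charge-separated species `N/[C:1]([C-:2]=[NH2+:9])=[N:6]\O`. In the latter, C2 is drawn with a negative formal charge and is doubly bonded to N9, which carries the positive one. C2 is singly bonded to C1. C1 bears an amino group and is doubly bonded to N6, and N6 bears a hydroxyl group. The product, `N/[C:1](=[C:2](\[NH2:9])[CH3:5])[NH:6]O`, is a single neutral molecule.

Setting the drawings side by side gives the list of changes. C5-C2 forms and N6-H5 forms, while C5-H5 breaks. Within the conjugated unit, C2-N9 drops to a single bond, C1-C2 rises to a double bond, and N6-C1 drops to a single bond. The reacting atoms H5, C5, C2, C1 and N6 make up a ring of five atoms at the transition state.

What would one anticipate from the drawings alone? The forecaster reasoned that methane offers a strong and unpolarised bond to hydrogen, so that H5 could reach N6 only after considerable stretching. It reasoned that the methyl carbon lacks a low acceptor orbital for the attack by C2. The forecaster argued that a ring of five atoms would bend the hydrogen transfer out of its preferred linear arrangement, and it concluded that the barrier should be high despite a product side expected to lie below the reactants. The forecaster judged that the amino group on C1 and the hydroxyl group on N6 would make N6 a good acceptor for H5 (probably a mistake as to the hydroxyl group, which makes that nitrogen less basic). It therefore expected the new bond to nitrogen to be the further developed of the two forming bonds at the saddle point, with the carbon-carbon contact expected to be still long.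

For the geometry of the saddle point the calculation gives C5-C2 at 2.19 Å and N6-H5 at 1.27 Å and C5-H5 at 1.40 Å at the transition state. On the carbon-carbon distance, the forecast of 2.25 Å for C5-C2 came out 0.06 Å too long, which counts as a hit. On the distance from nitrogen to hydrogen, the forecast of 1.38 Å for N6-H5 came out 0.11 Å too long, which counts as a hit.

How far has each bond come? For what follows, bond orders are Wiberg bond orders in the IAO basis and charges are IAO charges, at B3LYP-D3(BJ)/def2-SVP on the data set's geometries. The calculation assigns a bond order of 0.39 for C5-C2 at the transition state, a bond order of 0.47 for N6-H5 and a bond order of 0.40 for C5-H5. Expressed as shares of the change between the two sides, C5-C2 has made 38% of its change in bond order, and N6-H5 has made 52% of its change in bond order. For the breaking bond, C5-H5 has made 60% of its change in bond order. On the two forming bonds set against each other: the blind forecast that N6-H5 would be further along than C5-C2 at the transition state has the numbers leaning in its favour: they put N6-H5 ahead, though not by enough on every measure for a firm call. The conjugated unit can be described in the same terms, the calculation giving a bond order of 1.40 for C2-N9 at the transition state, a bond order of 1.32 for C1-C2 and a bond order of 1.37 for N6-C1. As to where the saddle point stands between the two sides, on average the three forming and breaking bonds stand at 50% of their change in bond order, and this is a central transition state.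

Where does the charge sit on the transferring fragment? The calculation places a charge of -0.60 e on C5 at the transition state and a charge of 0.23 e on H5.

The energies remain, and a convention is needed: energies are given in electronic energy at B3LYP-D3/TZVP in the gas phase, unless something else is named, and a barrier is counted from the separate reactants, each as the data set optimised it on its own. The energies are the RGD1 data set's own, at B3LYP-D3/TZVP; the set assigned the saddle point to this reaction with a trained classifier and reports no path followed from it at a DFT level; bond orders and charges are ours, at B3LYP-D3(BJ)/def2-SVP on the data set's geometries. For the forward direction the calculation gives a barrier of 53.3 kcal/mol in electronic energy at B3LYP-D3/TZVP in the gas phase (above the separate reactants, each as the data set optimised it on its own). Held against this figure, the blind forecast of 48.0 kcal/mol for the barrier in electronic energy at B3LYP-D3/TZVP in the gas phase (above the separate reactants, each as the data set optimised it on its own) came out 5.3 kcal/mol too low. Comparing the two sides, the calculation gives a reaction energy of -23.6 kcal/mol in electronic energy at B3LYP-D3/TZVP in the gas phase (between the molecules of the two sides, each as the data set optimised it on its own). For the way back the calculation gives a reverse barrier of 77.0 kcal/mol in electronic energy at B3LYP-D3/TZVP in the gas phase (above the product as the data set optimised it on its own).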